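`C=C/[N:7]=[CH:1]\[C:4](N)=O`

Student: How high is the barrier when the amide carbon C4 shifts from C1 to N7, and what does the transition state look like?

Tutor: Let us start with what the forecaster had in front of it. It could see the structures, the bonds that change, the level and the medium. It could see no number of the calculation. So begin where it began, with the reaction as drawn: `C=C/[N:7]=[CH:1]\[C:4](N)=O>>[H]/[C-:1]=[N+:7](/C=C)[C:4](N)=O`.

Read the left side slowly. C1 carries one hydrogen and is double-bonded to N7, and N7 also carries the vinyl group. C4 is the carbonyl carbon of the amide group, and on the left it is attached to C1. On the right side C4 sits on N7, while C1 keeps its hydrogen and now bears a formal negative charge. N7 bears a formal positive charge. In this step C4-C1 breaks and C4-N7 forms.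

Now follow the forecaster's thinking. The forecaster pictured C4 partly bonded to both C1 and N7 in a bridged three-membered arrangement. It judged the product to be a charge-separated ylide, and it expected that ylide to lie much higher in energy than the neutral imine. The forecaster thought the amide and vinyl groups would help only modestly. It reasoned that the barrier should combine a strongly uphill step with the cost of the three-centre arrangement. The forecaster expected a late transition state resembling the product because the step should be strongly uphill. It expected C4-C1 to be largely broken and C4-N7 substantially formed, with C4 closer to nitrogen than to carbon.

With that reasoning laid out, we can turn to the calculation. Energies are given in electronic energy at M06-2X/def2-TZVP//B3LYP-D3(BJ)/def2-SVP in the gas phase, unless something else is named, and a barrier is counted from the minimum at the reactant end of the path.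

Start with the shape of the path, where the path has a single stage. The saddle point on it has a single imaginary frequency of 675i cm-1. C4-N7 makes up 52% of the stretching of the two forming and breaking bonds in the imaginary mode, and C4-C1 makes up 48% of the stretching of the two forming and breaking bonds in the imaginary mode.

The climb to that saddle point amounts to a 93.8 kcal/mol barrier in electronic energy above the minimum at the reactant end of the path at M06-2X/def2-TZVP//B3LYP-D3(BJ)/def2-SVP in the gas phase. The blind forecast of 55.0 kcal/mol for the barrier in electronic energy above the minimum at the reactant end of the path at M06-2X/def2-TZVP//B3LYP-D3(BJ)/def2-SVP in the gas phase came out 38.8 kcal/mol too low. For the step as a whole, the calculation has a reaction energy of 38.2 kcal/mol in electronic energy between the minima at the two ends of the path at M06-2X/def2-TZVP//B3LYP-D3(BJ)/def2-SVP in the gas phase.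

Now look at the geometry, taking the bond that breaks. The optimised structures give C4-C1 at 1.51 Å at the reactant end of the path and C4-C1 at 2.14 Å at the transition state. The forecast of 1.95 Å for C4-C1 came out 0.19 Å too short. The new bond shows C4-N7 at 1.48 Å at the product end of the path, against C4-N7 at 1.99 Å at the transition state. The forecast of 1.75 Å for C4-N7 came out 0.24 Å too short.

Two more measures help us describe the saddle point. By bond order is meant the Wiberg bond order in the IAO basis, by charge the IAO charge, at B3LYP-D3(BJ)/def2-SVP. Take the charges on the three reacting atoms in turn. The carbon that loses its partner has -0.04 e on C1 at the reactant end of the path and -0.26 e on C1 at the transition state. The carbon in transit has 0.39 e on C4 at the reactant end of the path and 0.46 e on C4 at the transition state. The nitrogen has -0.22 e on N7 at the reactant end of the path and -0.23 e on N7 at the transition state.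

Then come the bonds themselves, with a C4-N7 bond order of 0.34 and a C4-C1 bond order of 0.31. C4-N7 has made 36% of its change in bond order, and C4-C1 has made 71% of its change in bond order. At the transition state, C4-C1 is further along than C4-N7, with a synchronicity of 0.67 at the transition state. On average the two forming and breaking bonds stand at 54% of their change in bond order at the transition state. On the position of the saddle point along the path, the blind forecast that the transition state would be late does not hold: the saddle point is central.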